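Student: How high is the barrier when these two molecules add to each other, and what does the transition state look like?

The forecaster thought first of a cycloaddition in which the five-membered ring would serve as the diene and the bromine-bearing alkene as its counterpart. Before going on with that reasoning, let me fix the names: partner A is `CC[c:1]1[cH:7][cH:8][cH:4]o1`, which bears C1, C4, C7 and C8, and partner B is `[CH2:5]=[C:3](Br)C=O`, which bears C3 and C5. As drawn, C1 carries the ethyl group and C4 only a hydrogen. C3 carries the bromine atom and the aldehyde group, and C5 is a plain methylene end. The new bonds C1-C3 and C4-C5 form, and the ring oxygen ends up as a bridge in the bicyclic product `CC[C@@]12C=C[C@@H](C[C@]1(Br)C=O)O2`.

The forecaster reasoned that the aldehyde group and the bromine atom would pull electrons out of the alkene. It thought that the empty orbital of that alkene would be weighted toward the methylene end. The ethyl group was expected to push weakly into the ring, so that the unsubstituted far end of the diene should be the more nucleophilic one. The forecaster concluded that the bond between these two ends would be the shorter one at the saddle point. The other bond would join two substituted carbons, and the forecaster expected it to remain stretched out. On the energy side, the forecaster judged the ring to be a reluctant diene, with an electronic cost that should be middling. It reasoned that bringing two free molecules into one would add an entropic price on top. Because both new bonds were expected to be long still, the forecaster pictured a saddle point that would lie early on the path.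

Now to what the calculation gives, beginning with geometry. At the saddle point the reacting atoms form a ring of six, in the exo arrangement, with the aldehyde group s-cis to the reacting double bond beside it. Between the two substituted carbons the optimised structure has C1-C3 at 2.91 Å at the transition state. On that distance, the forecast of 2.85 Å for C1-C3 is 0.06 Å shorter than the calculated value and counts as a hit. At the other end of the diene the same structure shows C4-C5 at 1.82 Å. The forecast of 2.05 Å for C4-C5 is 0.23 Å longer than the calculated value. For reference, the finished adduct has C1-C3 at 1.59 Å at the product end of the path and C4-C5 at 1.56 Å.

Lengths are one measure; how much bonding has come about is another. A word on definitions: the charges are IAO charges and the bond orders are of Wiberg's kind, in the IAO basis, at B3LYP-D3(BJ)/def2-SVP. By that measure the bond order of C4-C5 at the transition state, 0.61, is larger than that of C1-C3, 0.12. Put as a share of the whole change, C1-C3 has made 13% of its change in bond order at the transition state, while C4-C5 has made 63% of its change in bond order. The calculation also condenses this into a synchronicity of 0.34 at the transition state. Electrons have moved between the two molecules as well: partner A has given up 0.30 e of charge at the transition state. Across both new bonds, the two forming bonds have made 38% of their change in bond order on average at the transition state. As to where the saddle point lies on the path, the blind forecast that the transition state would be early holds: the saddle point is early.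

That leaves your question about the height. The convention comes before any energy: barriers are counted from the separated molecules; unless something else is named they are given in free energy (low modes after Grimme, 1 atm), in the gas phase, at ωB97M-V/def2-TZVP//B3LYP-D3(BJ)/def2-SVP. The outcome depends on the functional, and the geometry level itself yields a barrier in free energy (low modes after Grimme, 1 atm) above the separated molecules at B3LYP-D3(BJ)/def2-SVP in the gas phase that comes to 22.9 kcal/mol. The overall balance of the addition is a reaction energy of 3.2 kcal/mol in free energy (low modes after Grimme, 1 atm) between the separate, relaxed molecules of the two sides at ωB97M-V/def2-TZVP//B3LYP-D3(BJ)/def2-SVP in the gas phase. The climb to the saddle point comes out as a barrier in free energy (low modes after Grimme, 1 atm) above the separated molecules at ωB97M-V/def2-TZVP//B3LYP-D3(BJ)/def2-SVP in the gas phase that comes to 30.1 kcal/mol. Set against this number, the blind forecast of 27.0 kcal/mol for the barrier in free energy (low modes after Grimme, 1 atm) above the separated molecules at ωB97M-V/def2-TZVP//B3LYP-D3(BJ)/def2-SVP in the gas phase lies 3.1 kcal/mol under the calculated value.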